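Student: How close can somebody come to the barrier and the transition state of this cycloaddition from the drawn structures alone?

Let us begin with what the forecaster could see. It had the two molecules, the product, the list of bonds that change, and the method that the numbers would come from. It had no energy, no distance and no bond order. The whole reaction is `Br[c:4]1[cH:9][cH:6]o[cH:8]1.NC(=O)[CH:5]=[CH2:7]>>NC(=O)[C@H:5]1[C@@H:8]2O[C@@H:6]([CH:9]=[C:4]2Br)[CH2:7]1`, and partner A is `Br[c:4]1[cH:9][cH:6]o[cH:8]1`, which bears C4, C6, C8 and C9, and partner B is `[CH2:7]=[CH:5]C(N)=O`, which bears C5 and C7. As drawn, partner A is a five-membered ring with one oxygen atom and a bromine atom on C4. Partner B carries a primary amide group on C5, while C7 is an unsubstituted methylene end. In the product, C6-C7 and C8-C5 are new bonds, and the ring oxygen bridges the carbon ring that they close. The reacting atoms form a ring of six at the transition state, which is endo.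

Now the reasoning. The forecaster reasoned that partner A would be a reluctant diene, because the stabilisation of its ring should be given up as the new bonds form. It thought that the amide group would help partner B only weakly. It expected the bromine atom on an inner carbon of the diene to do little for reactivity. On top of that electronic cost, the forecaster expected a large entropic price for bringing two molecules together. From these it guessed its barrier.

For the geometry, the forecaster argued that the amide group should polarise partner B toward its unsubstituted end. The bond at that end, C6-C7, should then be the shorter one at the saddle point. The forecaster thought that C8-C5 would be the longer one, since that bond would join the amide-bearing carbon to a carbon next to the bromine-bearing one. It expected the saddle point to lie in the middle of the path.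

On to the calculation, geometry before energy. The optimised saddle point has a single imaginary frequency of 529i cm-1, and along the path the bonds change in one stage. It shows a C6-C7 distance of 1.96 Å at the transition state. The forecast of 2.17 Å for C6-C7 is 0.21 Å longer than the calculated value. The other new bond appears with a C8-C5 distance of 2.34 Å. For this second contact, the forecast of 2.38 Å for C8-C5 is 0.04 Å longer than the calculated value and counts as a hit.

How far have the bonds come at that point? A word on definitions: the charges are IAO charges and the bond orders are of Wiberg's kind, in the IAO basis, at B3LYP-D3(BJ)/def2-SVP. By that count, C6-C7 has made 54% of its change in bond order at the transition state, and C8-C5 has made 35% of its change in bond order. Further, on average the two forming bonds stand at 45% of their change in bond order. As to where the saddle point lies on the path, the blind forecast that the transition state would be central holds: the saddle point is central.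

Charge moves between the two molecules as well: partner A has given up 0.12 e of charge at the transition state.

What does reaching this geometry cost? The convention comes before any energy: unless something else is named, an energy here is a free energy (harmonic, 1 M) at ωB97M-V/def2-TZVP on geometries from B3LYP-D3(BJ)/def2-SVP in the gas phase, and a barrier is counted from the separated molecules. Splitting the electronic barrier into its parts, the 21.4 kcal/mol of electronic energy to distort partner A, the 12.2 kcal/mol of electronic energy to distort partner B and the electronic interaction energy of -19.8 kcal/mol between them add up to the barrier of 13.8 kcal/mol in electronic energy above the separated molecules at B3LYP-D3(BJ)/def2-SVP in the gas phase. The free energy depends on the functional, as two other methods illustrate. One gives a barrier of 25.9 kcal/mol in free energy (harmonic, 1 M) above the separated molecules at PBE0-D3(BJ)/def2-TZVP//B3LYP-D3(BJ)/def2-SVP in the gas phase. Another gives a barrier of 35.6 kcal/mol in free energy (harmonic, 1 M) above the separated molecules at B3LYP/6-31G(d)//B3LYP-D3(BJ)/def2-SVP in the gas phase. The product side is reached with a reaction energy of -1.2 kcal/mol in free energy (harmonic, 1 M) between the separate, relaxed molecules of the two sides at ωB97M-V/def2-TZVP//B3LYP-D3(BJ)/def2-SVP in the gas phase. At the reference method the climb comes out as a barrier of 30.4 kcal/mol in free energy (harmonic, 1 M) above the separated molecules at ωB97M-V/def2-TZVP//B3LYP-D3(BJ)/def2-SVP in the gas phase. The blind forecast of 31.0 kcal/mol for the barrier in free energy (harmonic, 1 M) above the separated molecules at ωB97M-V/def2-TZVP//B3LYP-D3(BJ)/def2-SVP in the gas phase lies 0.6 kcal/mol over the calculated value and counts as a hit.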